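`CO/[CH:4]=[CH:6]/[CH:9]=[CH:7]/C.FC(F)[CH:1]=[O:5]`

How much does one methylene unit, placed between C4 and the oxygen of a methoxy group on a diene, change the ring closure of that diene with an aldehyde? The methoxy member runs as `CO/[CH:4]=[CH:6]/[CH:9]=[CH:7]/C.FC(F)[CH:1]=[O:5]>>CO[C@H:4]1[CH:6]=[CH:9][C@@H:7](C)[C@@H:1](C(F)F)[O:5]1`, and the methoxymethyl member as `COC/[CH:4]=[CH:6]/[CH:9]=[CH:7]/C.FC(F)[CH:1]=[O:5]>>COC[C@H:4]1[CH:6]=[CH:9][C@@H:7](C)[C@@H:1](C(F)F)[O:5]1`. In both, the aldehyde is `[O:5]=[CH:1]C(F)F`, and a methyl group stands on C7 at one end of the diene. The varied group stands on C4 at the other end. In the methoxy member an oxygen is attached directly to C4; in the methoxymethyl member that oxygen is separated from C4 by a methylene carbon. C4 is itself a reacting atom. C7-C1 forms, C4-O5 forms, and a ring of six atoms closes through O5. In the same step C1-O5 drops to a single bond, C6-C4 drops to a single bond, C7-C9 drops to a single bond, and C9-C6 rises to a double bond.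

What does the change on C4 do to the barrier? Energies are given in electronic energy at ωB97M-V/def2-TZVP//B3LYP-D3(BJ)/def2-SVP in the gas phase and a barrier is counted from the separated molecules, unless something else is named. In the calculation, going from the methoxy member to the methoxymethyl member raises the barrier in electronic energy above the separated molecules at ωB97M-V/def2-TZVP//B3LYP-D3(BJ)/def2-SVP in the gas phase by 3.0 kcal/mol, from 12.6 kcal/mol to 15.6 kcal/mol.

What does each transition state look like? The bond orders are of Wiberg's kind, in the IAO basis, at B3LYP-D3(BJ)/def2-SVP. The varied group stands on C4. The bond to ask about is C4-O5, the one that closes at that atom. How far has it come in each member? The share of its change in bond order that C4-O5 has made at the transition state of the methoxymethyl member, 31%, is larger than that at the transition state of the methoxy member, 24%. The other new bond, C7-C1, joins the methyl-bearing end of the diene to the aldehyde carbon C1. The two members are about the same in the mean share of their change in bond order that the two forming bonds have made and the share of its change in bond order that C7-C1 has made, all at the transition state. Which of the two new bonds stands further along within each member? At the transition state of the methoxy member, C7-C1 is further along than C4-O5, and C7-C1 is further along than C4-O5 at the transition state of the methoxymethyl member. How evenly do the two bonds change? The synchronicity at the transition state of the methoxymethyl member, 0.78, is larger than that at the transition state of the methoxy member, 0.67. Where on the path does the saddle point lie? The transition state is early in both members.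

The products are `CO[C@H:4]1[CH:6]=[CH:9][C@@H:7](C)[C@@H:1](C(F)F)[O:5]1` and `COC[C@H:4]1[CH:6]=[CH:9][C@@H:7](C)[C@@H:1](C(F)F)[O:5]1`, each a ring carrying the difluoromethyl group on C1 and the varied group on C4. Where does each step end in energy? The reaction energy in electronic energy between the separate, relaxed molecules of the two sides at ωB97M-V/def2-TZVP//B3LYP-D3(BJ)/def2-SVP in the gas phase for the methoxy member, -34.6 kcal/mol, and that for the methoxymethyl member, -34.2 kcal/mol, are about the same. Finally, the barrier in electronic energy above the separated molecules at B3LYP-D3(BJ)/def2-SVP in the gas phase for the methoxy member, 7.1 kcal/mol, and that for the methoxymethyl member, 7.6 kcal/mol, are about the same.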